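Which bonds are made and broken in `COC(=O)C[C:9]1([N+:4](=[O:5])[O-:7])CC[CH2:1]1>>COC(=O)C[C:9]1=[CH:1]CC1.[N:4](=[O:5])[OH:7]`, and how is the barrier of this step to be read? The step drawn here, read from left to right, is a five-centre loss of nitrous acid from a nitroalkane. H1-O7 has to be made, and C1-H1 and C9-N4 have to be broken. The reactant is a methyl ester of nitrocyclobutylacetic acid, built on a four-membered carbon ring in which C9 is a quaternary carbon. C9 carries the nitro group through N4, a methylene that leads to the ester group, and two ring bonds, one of them to C1. C1 is a ring methylene, and H1 is one of its two hydrogens. In the nitro group N4 bears the formal positive charge, O5 is drawn with a double bond to N4, and O7 is drawn with a single bond and the formal negative charge. H1, C1, C9, N4 and O7 are the five reacting atoms, linked in that order, and H1-O7 joins the two ends of this chain. The products are two molecules. C1-C9 rises to a double bond in a cyclobutene, where C9 bears the ester side chain and C1 bears one hydrogen, and O7 now bears the former H1 in nitrous acid. B3LYP-D3(BJ)/def2-SVP for energies, geometries and harmonic frequencies alike, an ideal gas at 298.15 K and 1 atm; in this class one molecule passes through the saddle point, and barriers count from the reactant at its lowest located minimum. A free energy of activation holds more than the electronic barrier: the changes in zero-point energy and thermal enthalpy, and the entropy change times minus the temperature. This step's barrier goes from 47.9 kcal/mol in electronic energy to 41.5 kcal/mol in free energy: by -6.4 kcal/mol. Taken alone the entropy term amounts to -1.3 kcal/mol; with one molecule, translation is kept and rotation nearly so, and what changes is vibration. -5.3 kcal/mol is the median correction over 94 of the class's steps, and -6.4 kcal/mol to -4.5 kcal/mol holds four in five of them; the step told here lies at the lower end of that range. Take 5.3 kcal/mol off a further step's electronic barrier to estimate its barrier in free energy; of the class's counted steps at least four in five lay within the margin, 1.1 kcal/mol. 47.9 kcal/mol less 5.3 kcal/mol leaves 42.6 kcal/mol; computed: 41.5 kcal/mol; the gap, 1.1 kcal/mol, lies inside the margin.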